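`C=C[N:3]=[N+:1]=[N-:2].C1COC(C[C:5]#[CH:9])O1>>C=C[n:3]1[n:1][n:2][c:5](CC2OCCO2)[cH:9]1`

`C[N:3]=[N+:1]=[N-:2].C1COC(C[C:5]#[CH:9])O1>>C[n:3]1[n:1][n:2][c:5](CC2OCCO2)[cH:9]1`

Taken from left to right as drawn, each of the two reactions is a 1,3-dipolar cycloaddition of an azide to an alkyne.

One group separates the two structures: N3 of the azide bears a vinyl group in the vinyl member and a methyl group in the methyl member. On the left-hand side of each reaction stand two molecules: that azide and an alkyne common to both members, in which C9 carries a hydrogen and C5 a methylene group joined to a dioxolane ring. The azide chain runs from N3 through N1 to N2, with N2 at its open end. On the right-hand side stands one molecule. It has two bonds that the left-hand side lacks, N3-C9 and N2-C5, and these close a five-membered ring of N3, N1, N2, C5 and C9. The triple bond between C5 and C9 is gone; on the right-hand side these two atoms are ring neighbours, and no pair of bonded atoms comes apart. The changed group is bonded directly to N3 on both sides: on the left-hand side at the end of the azide chain, on the right-hand side on a ring atom. N3 is thus itself an atom whose bonds change, as one end of the new bond N3-C9.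

Reaction energies are ranked with their signs, the more negative being the lower, and not ranked at 1.0 kcal/mol or less apart; the structures of reactants and products were optimised once, at B3LYP-D3(BJ)/def2-SVP, and both levels use them; neither the kind of energy nor the medium changes: each number is an electronic reaction energy in the gas phase; either member's reaction energy is a difference between the separate, relaxed molecules of the two sides: right-hand side less left-hand side.

At M06-2X/def2-TZVP the vinyl member shows a reaction energy of -69.8 kcal/mol, the methyl member one of -73.3 kcal/mol: a difference of 3.5 kcal/mol, and the methyl member lies lower.

At ωB97M-V/def2-TZVP the reaction energy of the vinyl member is -73.3 kcal/mol and that of the methyl member -76.7 kcal/mol, so that the methyl member lies 3.4 kcal/mol lower.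

Subtracting the vinyl member's reaction energy from the methyl member's gives the energy of a formal exchange: the methyl member's reaction forwards, the vinyl member's backwards.

The vinyl member's reaction energy shifts by -3.5 kcal/mol between M06-2X/def2-TZVP and ωB97M-V/def2-TZVP; the methyl member's shifts by -3.4 kcal/mol; that takes the difference from -3.5 kcal/mol to -3.4 kcal/mol: a change of 0.1 kcal/mol.

The count for this class covers 697 pairs built from 504 reactions: signs aside, the median is 3.5 kcal/mol for a reaction energy's shift and 0.2 kcal/mol for a difference's change, and 0.4 kcal/mol bounds the change in eight pairs out of ten; for the 469 pairs that can be ranked at M06-2X/def2-TZVP, the ranking at ωB97M-V/def2-TZVP is the same in 432, reversed in none and too close to call in 37; this pair is one of the pairs counted for the class.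

In the case of one more pair from this class, the difference at ωB97M-V/def2-TZVP can be put equal to the one at M06-2X/def2-TZVP, a rule that is off by 0.4 kcal/mol or less eight times out of ten; of the 469 ranked pairs the ranking survives in 432; a difference changes by 0.2 kcal/mol in the median, a reaction energy on its own shifts by 3.5 kcal/mol: at least twice as much; what is measured is the change of level, not the error of either level.

Carried over unchanged, this pair's difference would be off by 0.1 kcal/mol, within the 0.4 kcal/mol allowed; the methyl member stays the lower member, at M06-2X/def2-TZVP and at ωB97M-V/def2-TZVP.

How often such an estimate holds was counted on some computed cases of the class; for further cases it may hold less often.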